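In `C[C:7]#[CH:3].c1ccc2c(c1)O[BH:5]O2>>C[C:7](=[CH2:3])[B:5]1Oc2ccccc2O1` you have two bonds to make, C7-B5 and C3-H5, and one to break, B5-H5. Read the labels with me. C7 is the inner carbon of the triple bond and carries the methyl group. C3 is the outer carbon, with one hydrogen of its own on the left side of the arrow and two on the right, the former H5 among them. B5 is bonded to H5 and to two oxygens, and those oxygens tie it into a ring fused to a benzene ring. On the right, B5 keeps both oxygens and has C7 in place of H5. So H5 moves from B5 to C3, and B5 ends up on C7. C7-C3 is drawn as a triple bond on the left and as a double bond on the right. The oxygens, the benzene ring and the methyl group keep their bonds as drawn.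

The step drawn here, read from left to right, is a hydroboration of an alkyne by a free monomeric borane, boron and hydrogen adding to one side over four centres.

Two things are open at this stage: where on the path the transition state lies, and how high it stands. You need the ground rules for the numbers now. Here, the level is B3LYP-D3(BJ)/def2-SVP in the gas phase, the energies are given in electronic energy and a barrier is counted from the complex of the two partners, unless something else is named. Also, by bond order is meant the Wiberg bond order in the IAO basis, by charge the IAO charge.

Now walk along the path with me, and take B5, H5 and C3 as the three atoms to watch. The point at 3% of the stretch of the path in which the bonds change has an electronic energy at B3LYP-D3(BJ)/def2-SVP in the gas phase of 16.9 kcal/mol above the complex of the two partners, with 2.40 Å for C7-B5 (bond order 0.14), 2.30 Å for C3-H5 (0.00), 1.20 Å for B5-H5 (0.93).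

Where does the transition state lie? The transition state comes at 54% of the stretch of the path in which the bonds change.

And how do C7-B5, C3-H5 and B5-H5 stand at that place? The point at 54% of the stretch of the path in which the bonds change has an electronic energy at B3LYP-D3(BJ)/def2-SVP in the gas phase of 33.4 kcal/mol above the complex of the two partners, with 1.71 Å for C7-B5 (bond order 0.57), 1.64 Å for C3-H5 (0.20), 1.27 Å for B5-H5 (0.63).

How high is the barrier? The climb comes out as a 33.4 kcal/mol barrier in electronic energy above the complex of the two partners at B3LYP-D3(BJ)/def2-SVP in the gas phase, and beside it stands a 35.5 kcal/mol barrier in electronic energy above the complex of the two partners at ωB97M-V/def2-TZVP//B3LYP-D3(BJ)/def2-SVP in the gas phase.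

How far have the bonds come at this transition state? Judged by how far the bond changes have come at the transition state, 37% on average (under 40% early, over 60% late), the transition state is early; the per cent of the stretch says where it lies on the way, which is another measure.

You can also say this of the whole path: the path has a single stage.

Go on now to H5, the atom that leaves B5 for C3, and look at both of its bonds. The point at 98% of the stretch of the path in which the bonds change has an electronic energy at B3LYP-D3(BJ)/def2-SVP in the gas phase of 5.5 kcal/mol below the complex of the two partners, with 1.50 Å for C7-B5 (bond order 0.93), 1.11 Å for C3-H5 (0.91), 2.05 Å for B5-H5 (0.04).

The point at 98% of that stretch is not the path's end: its energy stands 39.9 kcal/mol above the minimum at the product end of the path.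

Next comes a reaction energy of -45.4 kcal/mol in electronic energy between the minima at the two ends of the path at B3LYP-D3(BJ)/def2-SVP in the gas phase.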